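`C[C:2]([CH:4]=[CH2:1])=[CH2:7].C/[CH:8]=[CH:6]/[N+](=O)[O-]>>C[C:2]1=[CH:4][CH2:1][C@H:8](C)[C@@H:6]([N+](=O)[O-])[CH2:7]1`

`F[C:2]([CH:4]=[CH2:1])=[CH2:7].C/[CH:8]=[CH:6]/[N+](=O)[O-]>>C[C@@H:8]1[CH2:1][CH:4]=[C:2](F)[CH2:7][C@H:6]1[N+](=O)[O-]`

As drawn, from left to right, either reaction is a Diels-Alder reaction.

Both reactions share one dienophile, a trans alkene: C8 and C6 are joined by a double bond, C8 carries a methyl group, and C6 carries a nitro group. Both also share a four-carbon diene chain, C1, C4, C2 and C7 in a row, with double bonds between C1 and C4 and between C2 and C7, and a single bond between C4 and C2. Two bonds form, C1-C8 and C7-C6, joining the ends of the diene to the two alkene carbons of the dienophile. As drawn, no bond breaks. C1-C4, C2-C7 and C8-C6 each drop to a single bond, and C4-C2 rises to a double bond. In the methyl member the group on C2 is a methyl group, and the diene is isoprene; in the fluoro member the group on C2 is a fluorine atom. C2 forms no new bond itself, and it stands next to C7, which forms C7-C6. Each product is a cyclohexene, a six-membered ring of C1, C4, C2, C7, C6 and C8, with its double bond between C2 and C4, and it keeps the changed group on C2.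

Either member's barrier starts from the separated molecules; each structure is the one optimised at B3LYP-D3(BJ)/def2-SVP, whatever the level of its energy; two barriers that lie 1.0 kcal/mol or less apart count as too close to call; every barrier below is an electronic energy in the gas phase.

At B3LYP-D3(BJ)/def2-SVP the calculation gives 11.5 kcal/mol for the methyl member and 12.7 kcal/mol for the fluoro member: the methyl member has the lower one, by 1.2 kcal/mol.

At B3LYP-D3(BJ)/def2-TZVP one finds a barrier of 15.6 kcal/mol for the methyl member and of 16.6 kcal/mol for the fluoro member: 1.0 kcal/mol apart, and so too close to call.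

The barriers move by +4.1 kcal/mol for the methyl member and by +3.9 kcal/mol for the fluoro member between B3LYP-D3(BJ)/def2-SVP and B3LYP-D3(BJ)/def2-TZVP; the gap, the fluoro member's barrier less the methyl member's, goes from +1.2 kcal/mol to +1.0 kcal/mol: a move of 0.2 kcal/mol.

Among 3,505 counted pairs that 3,749 reactions of the class form, a barrier's move has a median size of 4.1 kcal/mol, a gap's move one of 0.3 kcal/mol, and eight of ten gaps move by no more than 0.7 kcal/mol; where the gap is called at B3LYP-D3(BJ)/def2-SVP, in 2,051 pairs, the order holds at B3LYP-D3(BJ)/def2-TZVP in 1,809, turns in 2 and is too close to call in 240; this pair is among those counted.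

For a further pair of this class, take the gap at B3LYP-D3(BJ)/def2-SVP as the estimate of the gap at B3LYP-D3(BJ)/def2-TZVP, usually to within 0.7 kcal/mol; against a gap's 0.3 kcal/mol, a barrier's own median move is 4.1 kcal/mol: twice as much or more; these numbers are on the change of level alone, not on how true either level is.

This pair's gap moves by 0.2 kcal/mol, within the 0.7 kcal/mol that eight of ten keep; the order of the two is called at B3LYP-D3(BJ)/def2-SVP and too close to call at B3LYP-D3(BJ)/def2-TZVP.

How often such an estimate holds was counted on some computed cases of the class; for further cases it may hold less often.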